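Here is the reaction on the board: `C[C@@H](C[OH:6])N[CH:5]=O>>C[C@H]1C[O:6][C:5](=O)N1.[H][H]`. Of the two hydrogens that leave as dihydrogen, the one on the hydroxyl group and the one on the formyl carbon, is either most negative at the transition state among the three places along the path?

We have an open chain with a formamide group at one end and a primary alcohol at the other, and it closes to a five-membered cyclic carbamate beside dihydrogen. H6-H5 and O6-C5 form; C5-H5 and O6-H6 break. In the calculation, at the product end of the path the product molecules lie side by side in one complex.

The IAO charges on the named atoms, at B3LYP-D3(BJ)/def2-SVP, in e, each at the reactant end of the path, at the transition state and at the product end: H5 0.08, -0.17, -0.02; C5 0.31, 0.51, 0.57; O6 -0.53, -0.49, -0.36; H6 0.34, 0.23, 0.01.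

H5 is the formyl hydrogen, bonded at the start to the carbonyl carbon of the amide, and H5 is more negative at the transition state than at either end of the path: by 0.25 e than at the reactant end, by 0.15 e than at the product end. C5 is that carbonyl carbon, with the amide nitrogen and the carbonyl oxygen as its other neighbours, and the largest shift toward positive charge among the named atoms on the way to the transition state is C5's: 0.20 e.

The Wiberg bond orders (IAO basis, at B3LYP-D3(BJ)/def2-SVP) of the bonds that change, again at the reactant end of the path, the transition state and the product end: H6-H5 0.00, 0.43, 0.99; O6-C5 0.00, 0.43, 1.00; C5-H5 0.89, 0.29, 0.00; O6-H6 0.87, 0.35, 0.01.

Over the bonds that form or break (H6-H5, O6-C5, C5-H5 and O6-H6) the synchronicity at the transition state comes to 0.87; at 1 all of them would have gone through the same share of their change in bond order. The reacting atoms H6, H5, C5 and O6 make a ring of four atoms at the saddle point, and the transition state has a single imaginary frequency of 1631i cm-1; of the stretching of the four forming and breaking bonds in that mode O6-H6 makes up the largest share, 46%.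

The Wiberg orders of an atom's own changing bonds, summed at the reactant end of the path, then at the transition state, then at the product end: H5 (H6-H5 and C5-H5): 0.89, 0.72, 0.99, with its lowest value at the transition state; C5 (O6-C5 and C5-H5): 0.89, 0.72, 1.00, with its lowest value at the transition state.

Lowest at the transition state, by 0.10 or more against both ends, in 95, neither lowest nor highest by that much in 5, highest in 0: that is how the sum of the orders of an atom's changing bonds stands in every 100 named atoms, in the steps computed for this set as this one was, that have two or more such bonds and are more negative at the transition state than at either end of the path; H5 is among the 95 with the lowest sum at the transition state.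

For this closure of O6 onto C5 with release of dihydrogen we get an 81.8 kcal/mol barrier in electronic energy above the minimum at the reactant end of the path at ωB97M-V/def2-TZVP//B3LYP-D3(BJ)/def2-SVP in the gas phase.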